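`C[C@H:1]1[C:5](=[O:8])[CH2:4][CH:9]=[C:2]1c1ccc(Cl)cc1`

One position varies here, the group on C2, and six groups are tried there: 4-chlorophenyl, bromo, 3,5-difluorophenyl, trifluoroacetyl, phenyl and trifluoromethyl. What stays the same from member to member? Take the 4-chlorophenyl member as the model: `C[C@H:1]1[C:5](=[O:8])[CH2:4][CH:9]=[C:2]1c1ccc(Cl)cc1>>C/[CH:1]=[C:2](\c1ccc(Cl)cc1)[CH:9]=[CH2:4].[C-:5]#[O+:8]`. The reactant `C[C@H:1]1[C:5](=[O:8])[CH2:4][CH:9]=[C:2]1c1ccc(Cl)cc1` is a five-membered ring holding a ketone carbonyl and one ring double bond. In every member C1-C5 and C4-C5 break, and C5 leaves with O8 as carbon monoxide. The four remaining ring carbons become the chain of a diene: C1-C2 rises to a double bond, C9-C4 rises to a double bond, and C2-C9 drops to a single bond; in the carbon monoxide, C5-O8 rises to a triple bond.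

Where does the variation sit? C2 is bonded to C1 and to C9, and it has no bond to C5. So the varied group touches neither breaking bond directly: it stands on C2, and C2 is bonded to C1, one end of C1-C5.

As drawn, the six fall into three sets. The 4-chlorophenyl, 3,5-difluorophenyl and phenyl members, `C[C@H:1]1[C:5](=[O:8])[CH2:4][CH:9]=[C:2]1c1ccccc1` among them, put a benzene ring on C2. The bromo member `C[C@H:1]1[C:5](=[O:8])[CH2:4][CH:9]=[C:2]1Br` puts a single halogen atom there. The trifluoromethyl member `C[C@H:1]1[C:5](=[O:8])[CH2:4][CH:9]=[C:2]1C(F)(F)F` and the trifluoroacetyl member `C[C@@H:1]1[C:5](=[O:8])[CH2:4][CH:9]=[C:2]1C(=O)C(F)(F)F` both carry three fluorines on one carbon; in the first that carbon is bonded to C2, in the second a carbonyl stands between them.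

What has to be known now? First, how high each barrier stands; then, one quantity at a time, what moves from member to member along with it. What follows is electronic energy at ωB97M-V/def2-TZVP on geometries from B3LYP-D3(BJ)/def2-SVP in the gas phase wherever nothing else is named, with each barrier counted from the reactant at its lowest located minimum. How high does each one stand? Computed for all six members, in rising order of the barrier in electronic energy above the reactant at its lowest located minimum at ωB97M-V/def2-TZVP//B3LYP-D3(BJ)/def2-SVP in the gas phase: the trifluoroacetyl member, 54.0 kcal/mol, and the bromo member, 54.5 kcal/mol, and the trifluoromethyl member, 54.5 kcal/mol, about the same; the 3,5-difluorophenyl member, 55.6 kcal/mol, and the 4-chlorophenyl member, 55.6 kcal/mol, and the phenyl member, 55.8 kcal/mol, about the same. How wide is the spread? The barriers cover a range of 1.8 kcal/mol between the lowest and the highest value of the barrier in electronic energy above the reactant at its lowest located minimum at ωB97M-V/def2-TZVP//B3LYP-D3(BJ)/def2-SVP in the gas phase in the series.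

The first candidate is the reaction energy. Across the members, in rising order of the reaction energy in electronic energy between the separate, relaxed molecules of the two sides at ωB97M-V/def2-TZVP//B3LYP-D3(BJ)/def2-SVP in the gas phase: the bromo member, 23.2 kcal/mol; the 3,5-difluorophenyl member, 25.1 kcal/mol, and the 4-chlorophenyl member, 25.1 kcal/mol, and the phenyl member, 25.4 kcal/mol, about the same; the trifluoromethyl member, 27.6 kcal/mol; the trifluoroacetyl member, 29.0 kcal/mol. Does the reaction energy go along with the barrier here? Among the six members, in six of the nine pairs that differ in both, the lower barrier in electronic energy above the reactant at its lowest located minimum at ωB97M-V/def2-TZVP//B3LYP-D3(BJ)/def2-SVP in the gas phase goes with the higher reaction energy between the separate, relaxed molecules of the two sides, in the other three with the lower: the two do not go one way together. Then to the saddle point itself.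

The bond orders are of Wiberg's kind, in the IAO basis and the charges are IAO charges, at B3LYP-D3(BJ)/def2-SVP. Does each member stretch its two breaking bonds alike? Start with the bromo member, where C1-C5 at the transition state of the bromo member, 2.12 Å, and C4-C5, 2.12 Å, are about the same. C1-C5 and C4-C5 are about equally far along at the transition state of the bromo member, and the transition state of the bromo member is central. What of the set with a benzene ring? The phenyl member comes next: C1-C5 at the transition state of the phenyl member, 2.11 Å, and C4-C5, 2.13 Å, are about the same, and C4-C5 and C1-C5 are about equally far along at the transition state of the phenyl member. C4-C5 and C1-C5 are about equally far along at the transition state of the 4-chlorophenyl member, and at the transition state of the 3,5-difluorophenyl member, C4-C5 and C1-C5 are about equally far along.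

The two members with three fluorines on one carbon remain. C4-C5 at the transition state of the trifluoromethyl member, 2.16 Å, is longer than C1-C5, 2.11 Å, and the transition state of the trifluoromethyl member is central. In the trifluoroacetyl member, C4-C5 at the transition state of the trifluoroacetyl member, 2.28 Å, is longer than C1-C5, 2.01 Å. At the transition state of the trifluoroacetyl member, C1-C5 is less advanced than C4-C5, and the transition state of the trifluoroacetyl member is late.

Does one bond length sort the six? Taken member by member, in rising order of the length of C1-C5 at the transition state: the trifluoroacetyl member, 2.01 Å; the 4-chlorophenyl member, 2.10 Å, and the 3,5-difluorophenyl member, 2.11 Å, and the phenyl member, 2.11 Å, and the trifluoromethyl member, 2.11 Å, and the bromo member, 2.12 Å, about the same. And what charge does C1, the atom that carries the methyl group, hold in each member? In rising order of the charge on C1 at the transition state: the bromo member, -0.11 e, and the 3,5-difluorophenyl member, -0.10 e, and the 4-chlorophenyl member, -0.10 e, and the phenyl member, -0.10 e, and the trifluoromethyl member, -0.09 e, about the same; the trifluoroacetyl member, -0.05 e.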